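Groups first, as drawn in `C[C@:5]12O[C@H:6]1[C@H:7]2[CH:1]=O>>C[C@:5]1([CH:1]=O)O[CH:6]=[CH:7]1`: C5 carries a methyl group, C7 carries a formyl group whose carbon is C1, and C6 and C7 each carry one hydrogen. What is called its class here: steps of two public data sets, computed anew, whose bonds form, break and change in order between the same elements and in the same pattern as this one's. Note to self on the skeleton: the reactant is a small fused bicycle. C5 and C6 are the two bridgehead carbons, joined directly by C5-C6, and two three-membered rings share that bond. One ring is an epoxide, with the ring oxygen as its third atom. The other is a cyclopropane, with C7 as its third atom. C5 therefore has four bonds to heavy atoms: the methyl carbon, the ring oxygen, C6 and C7. It bears no hydrogen. The formyl group sits on the cyclopropane carbon and on neither bridgehead. All three ring carbons are drawn as stereocentres. Nothing is charged, and both sides hold five carbons and two oxygens, so this is an isomerisation of one molecule, with no hydrogen changing its atom.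

Now the bonds. C5-C1 forms: the formyl carbon gets a new bond to the bridgehead that holds the methyl group. C7-C1 breaks. C5-C6 breaks as well, and that is the bond shared by the two rings. C6-C7 rises to a double bond. The formyl group keeps its hydrogen and its carbon-oxygen double bond. At the saddle point the reacting atoms form a ring of four atoms.

The product, `C[C@:5]1([CH:1]=O)O[CH:6]=[CH:7]1`, has one ring, of four atoms: C5, the ring oxygen, C6 and C7, with the new double bond in it. C5 now bears both the methyl group and the formyl group.

Gas phase, electronic energies, barriers from the minimum at the reactant end of the path; the geometries come from B3LYP-D3(BJ)/def2-SVP. 48.0 kcal/mol at B3LYP/def2-SVP, 47.6 kcal/mol at B3LYP-D3(BJ)/def2-SVP: this step's barrier moves by -0.4 kcal/mol between the two. Over 413 steps of the class, computed alike, that change has a median of -0.5 kcal/mol; its middle eight tenths run from -1.3 kcal/mol to +0.1 kcal/mol: this step lies inside that span. Between B3LYP/def2-SVP and B3LYP-D3(BJ)/def2-SVP the class's median move is small, -0.5 kcal/mol: on a next step of this class computed alike it is the allowance that counts: 0.8 kcal/mol around the barrier at B3LYP/def2-SVP with the median added, as in eight of ten or more of these steps. For this step too the sum came within the allowance: 47.5 kcal/mol, 0.1 kcal/mol from its barrier at B3LYP-D3(BJ)/def2-SVP; taken as it is, the barrier at B3LYP/def2-SVP misses that at B3LYP-D3(BJ)/def2-SVP by 0.4 kcal/mol; this step is one of the 413 steps counted.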